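What the forecaster could see was a pair of structures and the bonds that change between them; what it could not see was any number from the calculation. The pair is `C/[C:7](=[CH:3]/[C:1](c1ccoc1)=[O:5])[O:9][SiH:4](C)C>>C[C:7](/[CH:3]=[C:1](/c1ccoc1)[O:5][SiH:4](C)C)=[O:9]`. The step drawn here, read from left to right, is a 1,5-shift of a silyl group between the two oxygens of a silyl enol ether of a 1,3-dicarbonyl compound.

Read the left-hand structure from the methyl end. C7 carries a methyl group and O9, and it is double-bonded to C3. C3 is joined to C1, and C1 carries the furyl ring and the carbonyl oxygen O5. Si4 sits on O9 and bears one hydrogen and two methyl groups. On the right-hand side Si4 sits on O5. So O5-Si4 forms and O9-Si4 breaks. Along the chain, C7-O9 rises to a double bond, C1-C3 rises to a double bond, O5-C1 drops to a single bond and C3-C7 drops to a single bond.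

The forecaster pictured silicon carried across a cyclic arrangement through Si4, O9, C7, C3, C1 and O5. Silicon should then be five-coordinate at the transition state. The forecaster argued that the two ends of the chain would behave alike. The furyl ring should prefer to stay conjugated with a carbonyl, which would tilt the balance slightly toward the reactant. The step should therefore be close to balanced in energy. The forecaster inferred a nearly symmetric transition state that would be central. The two silicon-oxygen distances should be almost equal at that point. The forecaster reasoned that a slightly favoured reactant would leave the forming bond O5-Si4 somewhat longer than the breaking bond O9-Si4, but this runs the Hammond postulate backwards: an uphill step points to a later transition state and a shorter forming bond. The forecaster assumed both contacts would lie between a normal single bond and a long partial contact.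

A hydrogen on silicon in place of a third methyl group should make the five-coordinate arrangement easier to reach. The forecaster thought the cyclic arrangement would be easy to adopt because the flat conjugated chain would already place O5 near the silicon. The forecaster concluded that the barrier would be lower than for a more heavily substituted silyl group.

Three things can now be asked of the calculation: how high the climb is, how long the two silicon contacts are, and where along the path the transition state stands.

Energies come to begin with. What follows is free energy (harmonic, 1 atm) at M06-2X/def2-TZVP on geometries from B3LYP-D3(BJ)/def2-SVP in the gas phase wherever nothing else is named, with each barrier counted from the reactant at its lowest located minimum. The step as drawn carries a reaction energy of -2.1 kcal/mol in free energy (harmonic, 1 atm) between the separate, relaxed molecules of the two sides at M06-2X/def2-TZVP//B3LYP-D3(BJ)/def2-SVP in the gas phase. Moving silicon from O9 to O5 costs an 8.5 kcal/mol barrier in free energy (harmonic, 1 atm) above the reactant at its lowest located minimum at M06-2X/def2-TZVP//B3LYP-D3(BJ)/def2-SVP in the gas phase. The blind forecast of 19.0 kcal/mol for the barrier in free energy (harmonic, 1 atm) above the reactant at its lowest located minimum at M06-2X/def2-TZVP//B3LYP-D3(BJ)/def2-SVP in the gas phase was 10.5 kcal/mol too high.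

Now the contacts at silicon. The path starts from an O9-Si4 distance of 1.72 Å at the reactant end of the path and ends with an O5-Si4 distance of 1.72 Å at the product end of the path. Between these ends the optimised saddle point has an O5-Si4 distance of 1.93 Å at the transition state. The forecast of 1.97 Å for O5-Si4 was 0.04 Å too long, which counts as a hit. The oxygen that silicon is leaving stands at an O9-Si4 distance of 1.91 Å. The forecast of 1.87 Å for O9-Si4 was 0.04 Å too short, which counts as a hit. Side by side, O5-Si4 at the transition state, 1.93 Å, and O9-Si4, 1.91 Å, are about the same.

Bond orders and charges come next. Bond orders are Wiberg bond orders in the IAO basis and charges are IAO charges, at B3LYP-D3(BJ)/def2-SVP. Along the chain the calculation has C1-C3 with a bond order of 1.31 at the transition state and C3-C7 with a bond order of 1.38. The two carbon-oxygen bonds stand with C7-O9 with a bond order of 1.38 and O5-C1 with a bond order of 1.38.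

On the atoms themselves, the silicon starts with a charge of 1.15 e on Si4 at the reactant end of the path and shows a charge of 1.13 e on Si4 at the transition state. The oxygen it leaves starts with a charge of -0.53 e on O9 at the reactant end of the path and shows a charge of -0.48 e on O9 at the transition state. The oxygen it reaches starts with a charge of -0.47 e on O5 at the reactant end of the path and shows a charge of -0.47 e on O5 at the transition state.

That leaves the two bonds at silicon, which appear as O5-Si4 with a bond order of 0.45 and O9-Si4 with a bond order of 0.47. Measured along the path, O5-Si4 has made 60% of its change in bond order, and O9-Si4 has made 35% of its change in bond order. The two forming and breaking bonds have made 48% of their change in bond order on average. The blind forecast that the transition state would be central holds: the transition state is central.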